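`C=[CH:1]/[N:3]=[C:9](/C)[N:6](C)O>>C=[CH:1][N:6](C)O.C[C:9]#[N:3]`

In the drawing, which has come furthest at the transition state: the new bond between the hydroxylamine nitrogen and the vinyl carbon, the bond between that vinyl carbon and the imine nitrogen, or the bond between the hydroxylamine nitrogen and the amidine carbon?

The reactant `C=[CH:1]/[N:3]=[C:9](/C)[N:6](C)O` is an amidine with a vinyl group on its imine nitrogen and a methyl and a hydroxyl group on its other nitrogen. N6-C1 forms, while C1-N3 breaks and N6-C9 breaks, which leaves `C=[CH:1][N:6](C)O` and `C[C:9]#[N:3]`. The reacting atoms form a ring of four atoms at the transition state.

For the vinyl hydroxylamine and the nitrile, where the path ends, the product molecules lie side by side in one complex.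

Bond by bond, the Wiberg order (IAO basis, at B3LYP-D3(BJ)/def2-SVP) at the reactant end of the path, then at the transition state, then at the product end: N6-C1 0.01, 0.82, 1.15; C1-N3 1.21, 0.40, 0.00; N6-C9 1.19, 0.76, 0.01; C9-N3 1.63, 2.07, 2.87.

Of the two bonds that end at the vinyl carbon and the two that end at the hydroxylamine nitrogen, at the transition state N6-C1, which forms, has gone through 72% of its change in bond order, the most among the bonds that form or break, and N6-C9, which breaks, through 36%, the least.

The synchronicity at the transition state is 0.81: it is counted only over the bonds that form or break (N6-C1, C1-N3 and N6-C9), not over those that only change their order, and 1 would mean that all of them have gone through the same share of their change in bond order.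

The transition state has a single imaginary frequency of 438i cm-1; of the stretching of the three forming and breaking bonds in that mode C1-N3 makes up the largest share, 78%.

Again reactant end, transition state, product end of the path: the labelled atoms' IAO charges, at B3LYP-D3(BJ)/def2-SVP, in e: C1 0.01, 0.03, -0.05; N3 -0.34, -0.41, -0.27; C9 0.25, 0.19, 0.15; N6 0.00, 0.16, 0.00.

N6 is the nitrogen that bears the methyl and the hydroxyl group, and it is bonded to the amidine carbon in the reactant and to the vinyl carbon in the product; at the transition state N6 is more positive than at the reactant end of the path, by 0.16 e, and than at the product end, by 0.16 e.

The Wiberg orders of an atom's own changing bonds, summed at the reactant end of the path, then at the transition state, then at the product end: N6 (N6-C1 and N6-C9): 1.20, 1.58, 1.16, with its highest value at the transition state.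

Of every 100 labelled nitrogen and oxygen atoms, in the steps computed for this set as this one was, that have two or more changing bonds and are more positive at the transition state than at either end of the path, the sum of these bonds' orders is highest at the transition state, by 0.10 or more against both ends, in 97, neither highest nor lowest by that much in 2, and lowest in 1; N6 is one of the 97 with the highest sum at the transition state.

For the passage of the vinyl group from the imine nitrogen to N6, the calculation gives a barrier of 64.9 kcal/mol in electronic energy above the minimum at the reactant end of the path at ωB97M-V/def2-TZVP//B3LYP-D3(BJ)/def2-SVP in the gas phase.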